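How high is the barrier for `C=[C:5](C)[C:7](=O)O.C[NH:6]N>>C[N:6](N)[C:7](=O)O.C=[CH:5]C`, and what does its transition state look like?

Let us begin with somebody who had only the structures to go on. The forecaster pictured the nitrogen N6 attacking the carboxyl carbon C7 from its very first look at the drawing. It reasoned that H6 would migrate from that nitrogen to the vinylic carbon C5, while the bond between C5 and C7 would be severed. The forecaster judged the cycle of N6, H6, C5 and C7 to be a roughly square arrangement with poor overlap for the hydrogen shift. That arrangement should push the barrier up, and the forecaster expected the groups to push it up further. C5 would have to carry carbanion-like character as the hydrogen arrived, and the forecaster thought a vinylic carbon with a methyl group would bear that negative charge poorly. It reasoned that the hydroxyl oxygen would donate into the carbonyl and leave C7 only moderately electrophilic. N6 was thought to be a decent nucleophile, but that should do little to offset the cost of breaking a strong carbon-carbon single bond. The forecaster inferred its estimate of the barrier from these costs.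

On the geometry, it reasoned that addition to the carbonyl carbon would lead the process, so that N6-C7 should be substantially formed. The forecaster judged the hydrogen transfer to be the hardest part and expected it to stand roughly midway. The forecaster concluded that the transition state would be central, since bond formation to C7 would be further on than hydrogen transfer and carbon-carbon cleavage.

Now let us turn to the calculation, and keep the two molecules apart by name. Partner A is `C[NH:6]N`, which bears H6 and N6, and partner B is `C=[C:5](C)[C:7](=O)O`, which bears C5 and C7. In the drawing, N6 carries a methyl group, an amino group and H6. C5 carries a methyl group, a methylene end and the carboxyl carbon C7. The bonds H6-C5 and N6-C7 form, N6-H6 and C7-C5 break, and N6, H6, C5 and C7 make up the ring of four atoms at the transition state.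

The path runs in one stage, through a saddle point with a single imaginary frequency of 1653i cm-1. H6-C5 makes up 62% of the stretching of the four forming and breaking bonds in the imaginary mode, and N6-H6 makes up 38% of the stretching of the four forming and breaking bonds in the imaginary mode.

Take the new bond to hydrogen next. The optimised structures have H6-C5 measuring 1.10 Å at the product end of the path and H6-C5 measuring 1.50 Å at the transition state. The forecast of 1.45 Å for H6-C5 was 0.05 Å too short, which counts as a hit.

The bond between nitrogen and carbon comes next, with N6-C7 measuring 1.36 Å at the product end of the path and N6-C7 measuring 1.57 Å at the transition state. The forecast of 1.65 Å for N6-C7 was 0.08 Å too long, which counts as a hit.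

The two breaking bonds belong in the same picture. The bond to hydrogen shows N6-H6 measuring 1.02 Å at the reactant end of the path and N6-H6 measuring 1.22 Å at the transition state. The carbon-carbon bond shows C7-C5 measuring 1.50 Å at the reactant end of the path and C7-C5 measuring 2.07 Å at the transition state.

A second measure of the geometry is the bond order: by bond order is meant the Wiberg bond order in the IAO basis, at B3LYP-D3(BJ)/def2-SVP. The saddle point has N6-C7 with a bond order of 0.76 at the transition state and H6-C5 with a bond order of 0.31, along with N6-H6 with a bond order of 0.50 and C7-C5 with a bond order of 0.37. Now read those as progress. H6-C5 has made 33% of its change in bond order, and N6-C7 has made 65% of its change in bond order. N6-H6 has made 46% of its change in bond order, and C7-C5 has made 63% of its change in bond order. Along the path N6-C7 changes before H6-C5. On average the four forming and breaking bonds stand at 52% of their change in bond order at the transition state, with a synchronicity of 0.84 at the transition state. The blind forecast that the transition state would be central holds: this is a central transition state.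

That leaves your question about the height. For the energies, the level is M06-2X/def2-TZVP//B3LYP-D3(BJ)/def2-SVP in the gas phase and the energies are given in electronic energy, unless something else is named; a barrier is counted from the complex of the two partners. Over the whole step the calculation gives a reaction energy of -3.1 kcal/mol in electronic energy between the minima at the two ends of the path at M06-2X/def2-TZVP//B3LYP-D3(BJ)/def2-SVP in the gas phase. For the climb itself, keeping the structures of the saddle point and of the minima on both sides as B3LYP-D3(BJ)/def2-SVP gave them, the barrier in electronic energy above the complex of the two partners in the gas phase is 74.9 kcal/mol at B3LYP-D3(BJ)/def2-SVP, 76.6 kcal/mol at ωB97M-V/def2-TZVP and 75.8 kcal/mol at M06-2X/def2-TZVP. The blind forecast of 52.0 kcal/mol for the barrier in electronic energy above the complex of the two partners at M06-2X/def2-TZVP//B3LYP-D3(BJ)/def2-SVP in the gas phase was 23.8 kcal/mol too low.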